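Look at the drawings before you think about any energy. In `[CH:2]#[C:1]c1ccc(C(=O)OC)cc1` the alkyne carbon C1 carries a 4-(methoxycarbonyl)phenyl group, and in `[CH:2]#[C:1]C(F)(F)F` the same carbon carries a trifluoromethyl group. C2, at the end of the triple bond, carries only its hydrogen in both. The group that varies therefore sits directly on C1, an atom that gains a bond. Which bond? The reaction of the 4-(methoxycarbonyl)phenyl member runs `COC(=O)c1ccc([C:1]#[CH:2])cc1.C[S:9][OH:7]>>COC(=O)c1ccc(/[CH:1]=[CH:2]/[S@:9](C)=[O:7])cc1`. With the sulfenic acid `C[S:9][OH:7]` as the other molecule, C2-S9 forms, C1-H7 forms and O7-H7 breaks, and the same three bonds change in the trifluoromethyl member.

What would you forecast from these drawings alone? The forecaster pictured sulfur as the nucleophilic end, with electron density flowing into the triple bond. It expected C1 to take on partial negative character as it received the hydrogen. The group on C1 should matter through how well it could stabilize that charge. The forecaster reasoned that a trifluoromethyl group would do this directly by induction. The forecaster judged that the ester would act on C1 only at a distance through the ring. It reasoned that conjugation of the ring with the triple bond would lower the starting point. The forecaster concluded that the trifluoromethyl member would have the lower barrier, and it guessed a figure for the gap.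

Energies are given in electronic energy at ωB97M-V/def2-TZVP//B3LYP-D3(BJ)/def2-SVP in the gas phase, unless something else is named, and a barrier is counted from the separated molecules. Turning to the computed barriers, the blind forecast that the trifluoromethyl member would have the lower barrier holds: the barrier in electronic energy above the separated molecules at ωB97M-V/def2-TZVP//B3LYP-D3(BJ)/def2-SVP in the gas phase for the 4-(methoxycarbonyl)phenyl member, 14.8 kcal/mol, is higher than that for the trifluoromethyl member, 8.7 kcal/mol. In the calculation, the barrier in electronic energy above the separated molecules at ωB97M-V/def2-TZVP//B3LYP-D3(BJ)/def2-SVP in the gas phase of the 4-(methoxycarbonyl)phenyl member lies 6.1 kcal/mol above that of the trifluoromethyl member. The blind forecast of 3.0 kcal/mol for the gap by which the trifluoromethyl member would lie below the other, both barriers taken in electronic energy above the separated molecules at ωB97M-V/def2-TZVP//B3LYP-D3(BJ)/def2-SVP in the gas phase, came out 3.1 kcal/mol too small. Compare the same pair once more: the barrier in electronic energy above the separated molecules at B3LYP-D3(BJ)/def2-SVP in the gas phase for the 4-(methoxycarbonyl)phenyl member, 9.3 kcal/mol, is higher than that for the trifluoromethyl member, 3.3 kcal/mol.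

Now open up each transition state. By bond order is meant the Wiberg bond order in the IAO basis, by charge the IAO charge, at B3LYP-D3(BJ)/def2-SVP. Take C1-H7 now, on the atom that carries the group, and set it beside O7-H7, the bond that gives up the same hydrogen. At the transition state of the trifluoromethyl member, O7-H7 and C1-H7 are about equally far along, and at the transition state of the 4-(methoxycarbonyl)phenyl member, O7-H7 and C1-H7 are about equally far along. What of C2-S9? C2-S9 is further along than C1-H7 at the transition state of the trifluoromethyl member, and C2-S9 is further along than O7-H7 at the transition state of the trifluoromethyl member.

Now step back and view all three bonds at once. The transition state is early in both members, and the mean share of their change in bond order that the three forming and breaking bonds have made at the transition state of the trifluoromethyl member, 32%, is smaller than that at the transition state of the 4-(methoxycarbonyl)phenyl member, 39%. How evenly do the bonds change? The synchronicity at the transition state of the trifluoromethyl member, 0.78, is smaller than that at the transition state of the 4-(methoxycarbonyl)phenyl member, 0.88. Where does the step end? The products are `COC(=O)c1ccc(/C=C/[S@](C)=O)cc1` and `C[S@](=O)/C=C/C(F)(F)F`, and the reaction energy in electronic energy between the separate, relaxed molecules of the two sides at ωB97M-V/def2-TZVP//B3LYP-D3(BJ)/def2-SVP in the gas phase for the 4-(methoxycarbonyl)phenyl member, -31.3 kcal/mol, is higher than that for the trifluoromethyl member, -37.9 kcal/mol.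

You still have the atoms to inspect. At the carbon that carries the group, the charge on C1 at the transition state of the trifluoromethyl member, -0.24 e, is more negative than that at the transition state of the 4-(methoxycarbonyl)phenyl member, -0.18 e. For the hydrogen in transit, the charge on H7 at the transition state of the trifluoromethyl member, 0.29 e, is more positive than that at the transition state of the 4-(methoxycarbonyl)phenyl member, 0.26 e. At sulfur, the charge on S9 at the transition state of the trifluoromethyl member, 0.63 e, and that at the transition state of the 4-(methoxycarbonyl)phenyl member, 0.65 e, are about the same. At the other alkyne carbon, the charge on C2 at the transition state of the 4-(methoxycarbonyl)phenyl member, -0.21 e, is more negative than that at the transition state of the trifluoromethyl member, -0.16 e.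

Does the charge on C2 at the transition state go along with the barrier?

In this pair the lower barrier in electronic energy above the separated molecules at ωB97M-V/def2-TZVP//B3LYP-D3(BJ)/def2-SVP in the gas phase goes with the less negative charge on C2 at the transition state.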